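`[Au+:4]<-1(<-[P:5](C)(C)C)<-[C:2](#[C:3]1C)c1c([NH2:1])ccc(c1)-c1nn(nn1)Cc1ccc(cc1)C(NO)=O`

The organic partner is an aryl alkyne, held side-on at C2 and C3 by the gold atom Au4: `[Au+:4]<-1(<-[P:5](C)(C)C)<-[C:2](#[C:3]1C)c1c([NH2:1])ccc(c1)-c1nn(nn1)Cc1ccc(cc1)C(NO)=O>>[Au:4]([C:2]1=[C:3](C)[NH2+:1]c2c1cc(cc2)-c1nnn(Cc2ccc(cc2)C(NO)=O)n1)<-[P:5](C)(C)C`. The alkyne carries a methyl group on C3 and joins the benzene ring through C2, with the amino group of N1 ortho to it on that ring. Para to the amino group sits a tetrazole, and its benzyl arm ends in a hydroxamic acid. The step is the attack of an ortho heteroatom on an aryl alkyne bound to gold. At the start Au4 bears trimethylphosphine. The other steps of the cycle were left out. As drawn, C3-N1 forms while Au4-C3 breaks. Energies and coordinates were produced by OrbMol v2 (a neural network potential). The complex is a singly charged cation, treated without a counterion.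

The forecaster was given the structures, the type of step, the method and a remark on the start, but no number. The forecaster read the step as a ring closure in which the amino nitrogen N1 attacked the far alkyne carbon C3 while the cationic gold slid onto C2 and ended as a vinyl sigma bond. It took trimethylphosphine for a strong, compact donor that tempered the gold as an activator yet stabilised the vinyl gold product, and it pictured the alkyne starting unsymmetrically held, with Au4-C3 the longer contact. The geometry looked awkward to it: N1 had to reach C3 across the ring, the linear alkyne had to bend sharply, the methyl on C3 added slight crowding, and the tetrazole para to the amine weakened N1 as a nucleophile, while the remote benzyl and hydroxamic arm seemed to matter little. From these points it settled on a barrier of middling height. It judged the aryl ammonium a poor home for the charge compared with the delocalised gold cation, with no base present to remove it, but it counted the new sigma bond and, mistakenly, the loss of alkyne strain (the open-chain alkyne is essentially unstrained) as paying for this, and it looked for a mildly exothermic step. It placed the saddle point centrally to slightly late, as the nitrogen had to carry charge, with the gold slipping toward C2 and its contact to C3 stretched well beyond the starting value.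

How much does the ring closure cost, and does it pay that back? OrbMol v2 imitates ωB97M-V/def2-TZVPD; a small network trained at that level on like steps corrected its electronic energies. The electronic energies hold no zero-point energy. Energies are gas-phase electronic energy, counted from the first minimum, if nothing else is said. The computation shows a 16.0 kcal/mol barrier in electronic energy. A single starting conformer stands behind the barrier. The forecast of 17.0 kcal/mol for the barrier in electronic energy was 1.0 kcal/mol too high. The end lies 4.0 kcal/mol below the start in electronic energy. On end minus start in electronic energy the forecaster said -6.0 kcal/mol, which is 2.0 kcal/mol too low. Thermal terms come from the uncorrected potential. With those terms included, this step carries an activation barrier of 16.3 kcal/mol in free energy (298 K, one atmosphere, low modes treated after Grimme), and in free energy at 298 K, the end minus the start is 0.3 kcal/mol.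

How far along the path does the saddle point lie? C3-N1 runs from 2.32 Å in the transition state to 1.52 Å in the second minimum. The guess for C3-N1 in the transition state, 2.00 Å, came out 0.32 Å too short. Au4-C3 is 2.83 Å in the transition structure, against 2.30 Å in the first minimum and 3.12 Å in the second minimum. The guess for Au4-C3 at the saddle, 2.80 Å, turned out 0.03 Å too short. Where does the gold go meanwhile, and what becomes of the alkyne? Au4-C2 comes to 2.11 Å in the transition structure, against 2.29 Å in the first minimum and 2.07 Å in the second minimum. In the first minimum C2-C3 is 1.23 Å, at the transition state 1.26 Å, in the second minimum 1.33 Å. The angle Au4-C2-C3 reads 112° at the transition state, against 75° in the first minimum and 132° in the second minimum. The angle P5-Au4-C2 passes from 168° in the transition structure to 172° in the second minimum.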